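In `CCOC(C)(C)[C:4]#[CH:6].C1CO[BH:5]O1>>CCOC(C)(C)/[CH:4]=[CH:6]/[B:5]1OCCO1`, C6-B5 and C4-H5 have to be made and B5-H5 has to be broken. C6-C4 is drawn triple on the left of the arrow and double on the right. The borane is a five-membered ring of one boron, two oxygen and two carbon atoms. C6 bears a hydrogen, and C4 bears a carbon with two methyl groups and an ethoxy group. H5 leaves B5 for C4, and B5 ends up on C6. The step drawn here, read from left to right, is a hydroboration of an alkyne by a free monomeric borane, boron and hydrogen adding to one side over four centres.

How high is the saddle point between these two ends? Which number deserves the name of barrier, in which kind of energy, and counted from where? Every answer starts from one convention: here the level is ωB97M-V/def2-TZVP//B3LYP-D3(BJ)/def2-SVP in the gas phase, energies are told in electronic energy and a barrier is measured from the separated molecules, save where something else is named. The saddle point of the step carries a 30.1 kcal/mol barrier in electronic energy above the separated molecules at ωB97M-V/def2-TZVP//B3LYP-D3(BJ)/def2-SVP in the gas phase.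

Zero-point energy is the first term to enter. With that term included, the saddle point carries a 30.2 kcal/mol barrier in electronic energy with zero-point energy above the separated molecules at ωB97M-V/def2-TZVP//B3LYP-D3(BJ)/def2-SVP in the gas phase. Thermal terms come next, and the step then has a 29.7 kcal/mol barrier in enthalpy above the separated molecules at ωB97M-V/def2-TZVP//B3LYP-D3(BJ)/def2-SVP in the gas phase. The quantity that enters the rate constant of the step is the difference between the saddle point and the state from which the count starts, with the states open to the molecules at each end counted in. With all vibrations treated as harmonic, the calculation arrives at a 42.6 kcal/mol barrier in free energy (harmonic, 1 atm) above the separated molecules at ωB97M-V/def2-TZVP//B3LYP-D3(BJ)/def2-SVP in the gas phase. Treating the low modes after Grimme yields a 43.2 kcal/mol barrier in free energy (low modes after Grimme, 1 atm) above the separated molecules at ωB97M-V/def2-TZVP//B3LYP-D3(BJ)/def2-SVP in the gas phase. The standard state is a further choice. The harmonic treatment at the molar standard state yields a 40.7 kcal/mol barrier in free energy (harmonic, 1 M) above the separated molecules at ωB97M-V/def2-TZVP//B3LYP-D3(BJ)/def2-SVP in the gas phase. The Grimme treatment at that standard state yields a 41.4 kcal/mol barrier in free energy (low modes after Grimme, 1 M) above the separated molecules at ωB97M-V/def2-TZVP//B3LYP-D3(BJ)/def2-SVP in the gas phase.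

All these figures start from the two molecules apart. The two can also form a complex, and that minimum offers a second zero. Taken from that minimum, the count returns to bare electronic energy and gives a 36.2 kcal/mol barrier in electronic energy above the complex of the two partners at ωB97M-V/def2-TZVP//B3LYP-D3(BJ)/def2-SVP in the gas phase. The same zero, taken with the last kind of energy above, gives a 36.3 kcal/mol barrier in free energy (low modes after Grimme, 1 M) above the complex of the two partners at ωB97M-V/def2-TZVP//B3LYP-D3(BJ)/def2-SVP in the gas phase. How far apart do the two zeros lie? Counted from the complex of the two partners the barrier in electronic energy at B3LYP-D3(BJ)/def2-SVP in the gas phase is 9.4 kcal/mol higher than counted from the separated molecules. One caution: in a basis of this size each partner borrows the other's basis functions once the two are close, which lowers the complex and the transition state by a few kcal/mol against the separated molecules (basis-set superposition).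

Where does the step lead? Its end is `CCOC(C)(C)/C=C/B1OCCO1`. The path shows a reaction energy of -44.6 kcal/mol in electronic energy between the minima at the two ends of the path at B3LYP-D3(BJ)/def2-SVP in the gas phase. The step has a reaction energy of -44.3 kcal/mol in electronic energy between the minima at the two ends of the path at ωB97M-V/def2-TZVP//B3LYP-D3(BJ)/def2-SVP in the gas phase.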